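`COC[C:8]1=[C:6](c2ccccc2)[O:3][C:10](=[O:4])[C:7]1=[O:1]`

A: Two bonds have to break, O3-C10 and C10-C7, and no new bond forms between separate atoms. C10 leaves with O4 as carbon monoxide. Meanwhile O3-C6 rises to a double bond, C8-C6 drops to a single bond, C7-C8 rises to a double bond, and C10-O4 rises to a triple bond.

B: What do you start from, and what remains?

A: The reactant `COC[C:8]1=[C:6](c2ccccc2)[O:3][C:10](=[O:4])[C:7]1=[O:1]` is a five-membered ring of C8, C6, O3, C10 and C7, with the phenyl group on C6 and the methoxymethyl group on C8. What remains is the open chain `COC[C:8](=[C:7]=[O:1])[C:6](=[O:3])c1ccccc1`, a ketene along C8, C7 and O1, with a benzoyl group on C8.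

B: Where do the structures come from?

A: The saddle point and the minima on both sides were optimised at B3LYP-D3(BJ)/def2-SVP in gas phase. Every other level here is a single point on those geometries.

B: Then two things are open. How high is the barrier to this loss of carbon monoxide, and what is the reaction energy? And how far do those numbers differ from level to level?

A: Energies are given in electronic energy at B3LYP-D3(BJ)/def2-SVP in the gas phase, unless something else is named, and a barrier is counted from the reactant at its lowest located minimum. The calculation gives a 33.7 kcal/mol barrier in electronic energy above the reactant at its lowest located minimum at B3LYP-D3(BJ)/def2-SVP in the gas phase. For the two sides, the step has a reaction energy in electronic energy between the separate, relaxed molecules of the two sides at B3LYP-D3(BJ)/def2-SVP in the gas phase that comes to 25.5 kcal/mol.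

B: What happens if you remove the dispersion term and keep the basis set?

A: That leaves a 34.5 kcal/mol barrier in electronic energy above the reactant at its lowest located minimum at B3LYP/def2-SVP//B3LYP-D3(BJ)/def2-SVP in the gas phase. The two sides then stand at a reaction energy in electronic energy between the separate, relaxed molecules of the two sides at B3LYP/def2-SVP//B3LYP-D3(BJ)/def2-SVP in the gas phase that comes to 22.3 kcal/mol. As for the term itself, at B3LYP-D3(BJ)/def2-SVP, in electronic energy, the D3(BJ) dispersion term moves the barrier, counted from the reactant at its lowest located minimum, by 0.8 kcal/mol, which counts as about the same.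

B: Now keep the dispersion term and change the basis set. What comes out?

A: This single point yields a 32.1 kcal/mol barrier in electronic energy above the reactant at its lowest located minimum at B3LYP-D3(BJ)/6-31G(d)//B3LYP-D3(BJ)/def2-SVP in the gas phase. Its counterpart for the two sides is a reaction energy in electronic energy between the separate, relaxed molecules of the two sides at B3LYP-D3(BJ)/6-31G(d)//B3LYP-D3(BJ)/def2-SVP in the gas phase that comes to 24.9 kcal/mol. Set against B3LYP-D3(BJ)/def2-SVP, B3LYP-D3(BJ)/6-31G(d)//B3LYP-D3(BJ)/def2-SVP lowers the barrier, counted from the reactant at its lowest located minimum, by 1.7 kcal/mol, both in electronic energy in the gas phase.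

B: And a different functional on that basis set?

A: Here the computed step has a 34.4 kcal/mol barrier in electronic energy above the reactant at its lowest located minimum at M06-2X/6-31G(d)//B3LYP-D3(BJ)/def2-SVP in the gas phase. Alongside it stands a reaction energy in electronic energy between the separate, relaxed molecules of the two sides at M06-2X/6-31G(d)//B3LYP-D3(BJ)/def2-SVP in the gas phase that comes to 22.7 kcal/mol. Set against B3LYP-D3(BJ)/def2-SVP, M06-2X/6-31G(d)//B3LYP-D3(BJ)/def2-SVP moves the barrier, counted from the reactant at its lowest located minimum, by 0.7 kcal/mol, which counts as about the same, both in electronic energy in the gas phase.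

B: One basis set remains for that functional. What does the step show there?

A: The last single point yields a 32.7 kcal/mol barrier in electronic energy above the reactant at its lowest located minimum at M06-2X/def2-TZVP//B3LYP-D3(BJ)/def2-SVP in the gas phase. For the two sides, it closes with a reaction energy in electronic energy between the separate, relaxed molecules of the two sides at M06-2X/def2-TZVP//B3LYP-D3(BJ)/def2-SVP in the gas phase that comes to 16.6 kcal/mol.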